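Student: What happens to this molecule, atom by atom, when it loses dinitrogen, and what barrier does the step have?

Tutor: Start with the groups on the reacting atoms in `C[n:4]1[n:6][n:1][c:7](-c2cccc(F)c2)[n:3]1>>C[N-:4][N+:3]#[C:7]c1cccc(F)c1.[N:6]#[N:1]`: a methyl group stands on N4, and a phenyl group carrying fluorine at a meta position stands on C7. N1, N3 and N6 carry no group. The step drawn here, read from left to right, is a loss of dinitrogen from a 2-substituted tetrazole to a nitrile imine. The reactant is a five-membered ring of four nitrogens and one carbon. Round that ring, N4 is bonded to N6 and N3, N6 to N1, N1 to C7, and C7 to N3. Two bonds break: C7-N1 and N4-N6. The pair N6 and N1 leaves as dinitrogen, and N6-N1 rises to a triple bond. The three atoms N4, N3 and C7 make up an open chain in the other product, where C7-N3 rises to a triple bond. In that chain N4 carries a formal negative charge and N3 a formal positive charge.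

The zero of every barrier is the reactant at its lowest located minimum; one level serves throughout, B3LYP-D3(BJ)/def2-SVP, and the energies are electronic; no structure was relaxed in a solvent model: each such model acts on the gas-phase geometries as they are. This step's barrier is 47.7 kcal/mol in a conductor-like polarizable continuum model of acetonitrile and 48.9 kcal/mol in the SMD (solvation model based on density) continuum model of acetonitrile, a shift of +1.2 kcal/mol with the change of model. Looking at all 274 counted steps of this class, eight of ten shifts lie from +0.7 kcal/mol to +1.3 kcal/mol, around a median of +1.1 kcal/mol; this step is one of the counted; it lies within that span. If a further step of this class is in question, the class's rule gives that step's barrier in the SMD model of acetonitrile as the one in the conductor-like model of acetonitrile plus 1.1 kcal/mol, in most cases within 0.4 kcal/mol, the span's greatest distance from the median; the margin speaks of the shift alone and leaves open whether either model is right. With this step's own numbers the rule reads 47.7 kcal/mol plus 1.1 kcal/mol, or 48.8 kcal/mol; the calculation in the SMD model of acetonitrile gives 48.9 kcal/mol, so that 0.1 kcal/mol lies between the two, inside the margin; the barrier in the conductor-like model of acetonitrile, left as it is, lies 1.2 kcal/mol from the value computed in the SMD model of acetonitrile.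

How often such an estimate holds was counted on some computed cases of the class; for further cases it may hold less often.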